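`Nc1cc([NH2:4])[cH:6][nH]1`

N4-H6 has to form and C6-H6 has to break in this step, drawn with its labels as `Nc1cc([NH2:4])[cH:6][nH]1>>Nc1cc([NH3+:4])[c-:6][nH]1`. The bonds that change in this step: a hydrogen-nitrogen bond forms and a carbon-hydrogen bond breaks; the members of its class, steps that start from one molecule, drawn from two public data sets and recomputed here, share this pattern. The sorting looks at the changing bonds and at which of them share an atom, at nothing beyond in the molecule; the members hold up to 9 non-hydrogen atoms.

The reactant, `[NH2:4]c1[cH:6][nH]c(N)c1`, is a neutral pyrrole: a five-membered ring of four carbons and one nitrogen, and that ring nitrogen carries a hydrogen. Two amino groups stand on the ring, on carbons with a single ring carbon between them. One of these carbons is bonded to the ring nitrogen. The other bears N4 and is bonded to C6. C6 is itself bonded to the ring nitrogen and carries one hydrogen, H6. N4 starts as a neutral amino nitrogen with two hydrogens of its own. N4 and C6 share no bond: one ring carbon stands between them, and H6 has to pass from the one atom to the other across that gap. The product, `Nc1cc([NH3+:4])[c-:6][nH]1`, has the former H6 on N4, which now bears three hydrogens and a formal positive charge. C6 is left with no hydrogen and a formal negative charge, and its only bonds are those to its two ring neighbours. The two formal charges cancel over the molecule.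

Both barriers are electronic energies in the gas phase, counted from the minimum at the reactant end of the path, on geometries from B3LYP-D3(BJ)/def2-SVP. This step's barrier reads 74.8 kcal/mol at B3LYP/def2-SVP and 74.7 kcal/mol at B3LYP-D3(BJ)/def2-SVP, a move by -0.1 kcal/mol. Among the 223 steps of its class computed alike the median move is -0.2 kcal/mol; between -0.6 kcal/mol and +0.2 kcal/mol lie eight of ten: this step lies inside that span. A small median move, -0.2 kcal/mol: the allowance is what to mind; the barrier at B3LYP-D3(BJ)/def2-SVP of a next step computed alike is estimated by its barrier at B3LYP/def2-SVP with the class's median added, give or take 0.4 kcal/mol: it held in eight of ten or more of these steps. 0.1 kcal/mol is this step's miss with nothing added, 0.1 kcal/mol its miss with the median added (74.8 kcal/mol gives 74.6 kcal/mol, against 74.7 kcal/mol at B3LYP-D3(BJ)/def2-SVP); the second is within the allowance. This step is one of the 223 steps counted.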